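`CCOC(=O)/[CH:1]=[CH:4]\[CH:2]=[CH:6]/[CH:9]=[C:8]=O`

Bonds to make and break, C8-C1 the new one, in this step: `CCOC(=O)/[CH:1]=[CH:4]\[CH:2]=[CH:6]/[CH:9]=[C:8]=O>>CCOC(=O)[C@H:1]1[CH:4]=[CH:2][CH:6]=[CH:9][C:8]1=O`. As drawn, from left to right, this step is a six-electron ring closure of a dienylketene to a cyclohexa-2,4-dienone. Left side: an open chain with the ethyl ester group on C1, double bonds at C4-C1 and C6-C2, and the ketene at the far end, where C9 is double-bonded to C8 and C8 is double-bonded to oxygen. Right side: a six-membered ring ketone with the ester group on the ring carbon next to the ketone carbon. C8-C1 forms, and it joins the two ends of the chain. Nothing breaks as drawn; both sides hold the same atoms. C4-C1 drops to a single bond, C6-C2 drops to a single bond, and C8-C9 drops to a single bond. C2-C4 rises to a double bond, and C9-C6 rises to a double bond. At the reacting atoms: on the left, C1 carries one hydrogen and the ester group, and C8 carries no hydrogen. On the right, C1 is a stereocentre, drawn as one configuration, bonded to its hydrogen, the ester group, C4 and C8. C8 is the ketone carbon, bonded to C1 and C9. A reaction energy is the difference between the reactant and the product, each at its lowest located minimum; all energies are electronic energies in the gas phase; the geometries come from B3LYP-D3(BJ)/def2-SVP and stay the same at both levels. For this step the calculation gives a reaction energy of -17.9 kcal/mol at M06-2X/def2-TZVP and of -20.9 kcal/mol at ωB97M-V/def2-TZVP; the shift is -3.0 kcal/mol. Among the 127 steps counted for this class, the median shift is -2.3 kcal/mol and eight of ten fall between -3.1 kcal/mol and -1.8 kcal/mol; this step is among those counted and lies inside that span. As to a further step of the class, take 2.3 kcal/mol off the value at M06-2X/def2-TZVP, and the result estimates that step's reaction energy at ωB97M-V/def2-TZVP; 0.8 kcal/mol is the margin (how far that span reaches from its median); such a margin covers the move from one level to the other and says nothing of the error left at the second. For this step the rule yields -17.9 kcal/mol less 2.3 kcal/mol, that is -20.2 kcal/mol; the calculation at ωB97M-V/def2-TZVP has -20.9 kcal/mol, 0.7 kcal/mol away, inside the margin.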